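What has to be made in `C[Si](C)(C)C[N:2]=[N+:8]=[N-:5].N#C[C:1]#[C:3]C#N>>C[Si](C)(C)C[n:2]1[n:8][n:5][c:3](C#N)[c:1]1C#N`? Two new bonds, N2-C1 and N5-C3, and the drawing shows nothing broken outright. C1-C3 is a triple bond on the left and a ring bond on the right, with a cyano group on each of its carbons. N2-N8 and N8-N5 are each a double bond on the left and a ring bond on the right. N2 carries a methylene group joined to silicon. The ring of the product has five atoms. As drawn, from left to right, this step is a 1,3-dipolar cycloaddition of an azide to an alkyne.

Before any number, what has to be known? First, where the geometries come from: the saddle point and the minima on both sides were optimised at B3LYP-D3(BJ)/def2-SVP, and every other level is a single point on those geometries. How high is the barrier there, and how far does the figure differ from level to level? What follows is electronic energy at B3LYP-D3(BJ)/def2-SVP in the gas phase, with each barrier counted from the separated molecules, wherever nothing else is named. The starting figure is a barrier that comes to 8.1 kcal/mol above the separated molecules, in electronic energy at B3LYP-D3(BJ)/def2-SVP in the gas phase.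

What do single points on that saddle point give? The first brings a barrier that comes to 11.2 kcal/mol above the separated molecules, in electronic energy at M06-2X/6-31G(d)//B3LYP-D3(BJ)/def2-SVP in the gas phase. The second, with another basis set, brings a barrier that comes to 14.7 kcal/mol above the separated molecules, in electronic energy at M06-2X/def2-TZVP//B3LYP-D3(BJ)/def2-SVP in the gas phase. With a change of functional, the third brings a barrier that comes to 12.6 kcal/mol above the separated molecules, in electronic energy at ωB97X-D/6-311+G(d,p)//B3LYP-D3(BJ)/def2-SVP in the gas phase. The fourth brings a barrier that comes to 14.6 kcal/mol above the separated molecules, in electronic energy at ωB97X-D/def2-TZVP//B3LYP-D3(BJ)/def2-SVP in the gas phase. The fifth brings a barrier that comes to 12.4 kcal/mol above the separated molecules, in electronic energy at ωB97M-V/def2-TZVP//B3LYP-D3(BJ)/def2-SVP in the gas phase.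

And the whole step, from the molecules on the left to the molecule on the right? Does each level need its own figure here as well? The starting point is a -74.5 kcal/mol reaction energy between the separate, relaxed molecules of the two sides, in electronic energy at B3LYP-D3(BJ)/def2-SVP in the gas phase. The first single point gives a -82.0 kcal/mol reaction energy between the separate, relaxed molecules of the two sides, in electronic energy at M06-2X/6-31G(d)//B3LYP-D3(BJ)/def2-SVP in the gas phase. The second gives a -75.4 kcal/mol reaction energy between the separate, relaxed molecules of the two sides, in electronic energy at M06-2X/def2-TZVP//B3LYP-D3(BJ)/def2-SVP in the gas phase. The third gives a -79.1 kcal/mol reaction energy between the separate, relaxed molecules of the two sides, in electronic energy at ωB97X-D/6-311+G(d,p)//B3LYP-D3(BJ)/def2-SVP in the gas phase. The fourth gives a -77.4 kcal/mol reaction energy between the separate, relaxed molecules of the two sides, in electronic energy at ωB97X-D/def2-TZVP//B3LYP-D3(BJ)/def2-SVP in the gas phase. The fifth gives a -79.8 kcal/mol reaction energy between the separate, relaxed molecules of the two sides, in electronic energy at ωB97M-V/def2-TZVP//B3LYP-D3(BJ)/def2-SVP in the gas phase.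

How far, then, does each single point stand from the starting barrier? Taking them in the same order, with B3LYP-D3(BJ)/def2-SVP as the reference, M06-2X/6-31G(d)//B3LYP-D3(BJ)/def2-SVP gives a barrier, counted from the separated molecules, that is 3.1 kcal/mol higher, in electronic energy in the gas phase. Next, with B3LYP-D3(BJ)/def2-SVP as the reference, M06-2X/def2-TZVP//B3LYP-D3(BJ)/def2-SVP gives a barrier, counted from the separated molecules, that is 6.6 kcal/mol higher, in electronic energy in the gas phase. For the third, with B3LYP-D3(BJ)/def2-SVP as the reference, ωB97X-D/6-311+G(d,p)//B3LYP-D3(BJ)/def2-SVP gives a barrier, counted from the separated molecules, that is 4.5 kcal/mol higher, in electronic energy in the gas phase. For the fourth, with B3LYP-D3(BJ)/def2-SVP as the reference, ωB97X-D/def2-TZVP//B3LYP-D3(BJ)/def2-SVP gives a barrier, counted from the separated molecules, that is 6.5 kcal/mol higher, in electronic energy in the gas phase. And for the fifth, with B3LYP-D3(BJ)/def2-SVP as the reference, ωB97M-V/def2-TZVP//B3LYP-D3(BJ)/def2-SVP gives a barrier, counted from the separated molecules, that is 4.3 kcal/mol higher, in electronic energy in the gas phase.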